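What bonds change in the step drawn below, and what can its computed barrier say about a next step of its class? In `C=C[C:4]#[N+:6][O-:7].c1coc([CH:3]=[O:8])n1>>C=C[C:4]1=[N:6][O:7][C@@H:3](c2ncco2)[O:8]1`, a vinyl group sits on C4, the carbon of the nitrile oxide, and an oxazole ring sits on C3, the carbonyl carbon of the aldehyde. The step drawn here, read from left to right, is a 1,3-dipolar cycloaddition of a nitrile oxide to a carbonyl group.

The nitrile oxide is `C=C[C:4]#[N+:6][O-:7]`. In it, C4 is triply bonded to N6, N6 bears a formal positive charge, and O7, bonded to N6, bears a formal negative charge. The vinyl group appears unchanged on both sides of the arrow. The aldehyde is `[O:8]=[CH:3]c1ncco1`. Here C3 is doubly bonded to O8 and also bears one hydrogen. The oxazole ring is joined to C3 through its carbon between the ring oxygen and the ring nitrogen, and it also appears unchanged on both sides.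

Two bonds form, and each joins an oxygen to a carbon of the other molecule. C4-O8 links the carbonyl oxygen to the nitrile oxide carbon, and O7-C3 links the nitrile oxide oxygen to the carbonyl carbon. C4-N6 drops to a double bond, and O8-C3 drops to a single bond. At the saddle point, the reacting atoms form a ring of five atoms.

The product is `C=C[C:4]1=[N:6][O:7][C@@H:3](c2ncco2)[O:8]1`. New in it is a five-membered ring of two oxygens, one nitrogen and two carbons, which carries no formal charges. C4 now bears the vinyl group and two ring bonds, one of them double. C3 is now a stereocentre, bearing the hydrogen, the oxazole ring and both ring oxygens.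

Barriers from the separated molecules, in electronic energy, in the gas phase, on geometries optimised at B3LYP-D3(BJ)/def2-SVP. -3.5 kcal/mol: by so much this step's barrier moves from M06-2X/def2-TZVP, 13.9 kcal/mol, to ωB97M-V/def2-TZVP, 10.4 kcal/mol. Eight of ten of the 42 steps of its class computed alike show a move between -3.6 kcal/mol and -2.8 kcal/mol, with a median of -3.3 kcal/mol: this step lies inside that span. In eight of ten or more of these steps the class's median, added to the barrier at M06-2X/def2-TZVP, gave the barrier at ωB97M-V/def2-TZVP to within 0.5 kcal/mol: on a next step of the class computed alike allow for that much. For this step too the sum came within the allowance: 10.6 kcal/mol, 0.2 kcal/mol from its barrier at ωB97M-V/def2-TZVP; without the median added the miss is 3.5 kcal/mol; this step is one of the 42 steps counted.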